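`CS(=O)(=O)[N:8]=[N+:3]=[N-:7].c1coc(C[C:4]#[CH:2])n1`

N8-C4 and N7-C2 are the two bonds that have to be made, and the reaction as drawn shows where they go: `CS(=O)(=O)[N:8]=[N+:3]=[N-:7].c1coc(C[C:4]#[CH:2])n1>>CS(=O)(=O)[n:8]1[n:3][n:7][cH:2][c:4]1Cc1ncco1`. No bond is marked as breaking outright. Take nothing on trust, then, and read the partners one at a time.

In `CS(=O)(=O)[N:8]=[N+:3]=[N-:7]` a sulfonyl group stands on N8, N8 is joined to N3, and N3 is joined to N7, the terminal nitrogen. N3 carries the formal positive charge and N7 the formal negative one. N3-N7 is drawn as a double bond. In `[CH:2]#[C:4]Cc1ncco1` C2 is the terminal carbon of the triple bond and carries its hydrogen, while C4 is the inner carbon of that bond. A methylene group links C4 to a ring. That ring has five members, among them one oxygen and one nitrogen.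

The drawn product `CS(=O)(=O)[n:8]1[n:3][n:7][cH:2][c:4]1Cc1ncco1` holds a new five-membered ring as well, with three nitrogens and two carbons in it. Its atoms run N8, N3, N7, C2, C4 and back to N8. N8 keeps the sulfonyl group, C4 keeps the methylene group and C2 keeps its hydrogen.

As drawn, from left to right, this step is a 1,3-dipolar cycloaddition of an azide to an alkyne.

The drawing leaves three matters open: the place of the transition state, its height, and the energy between the two ends of the path. Only the calculation can speak to them. Unless something else is named, an energy here is an electronic energy at B3LYP-D3(BJ)/def2-SVP in the gas phase and a barrier is counted from the complex of the two partners. By bond order is meant the Wiberg bond order in the IAO basis.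

How far apart do N8 and C4, and N7 and C2, stand near the start of the stretch that matters?
2% of the way along the stretch of the path in which the bonds change, the electronic energy at B3LYP-D3(BJ)/def2-SVP in the gas phase lies 13.3 kcal/mol above the complex of the two partners; N8-C4 measures 2.47 Å (bond order 0.07), N7-C2 measures 2.46 Å (0.08).

Where, then, does the transition state lie?
30% of the stretch of the path in which the bonds change lies before the transition state.

And how high does it stand?
The transition state carries a 20.4 kcal/mol barrier in electronic energy above the complex of the two partners at B3LYP-D3(BJ)/def2-SVP in the gas phase. Beside it stands a 24.6 kcal/mol barrier in electronic energy above the complex of the two partners at ωB97M-V/def2-TZVP//B3LYP-D3(BJ)/def2-SVP in the gas phase.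

How far have the bond changes come at that saddle point?
Judged by how far the bond changes have come at the transition state, 23% on average (under 40% early, over 60% late), the transition state is early; the per cent of the stretch says where it lies on the way, which is another measure. Along the path the bonds change in one stage.

What do N8-C4 and N7-C2 look like at the close of the stretch, once the atoms of the new ring are in reach of one another?
99% of the way along the stretch of the path in which the bonds change, the electronic energy at B3LYP-D3(BJ)/def2-SVP in the gas phase lies 47.1 kcal/mol below the complex of the two partners; N8-C4 measures 1.47 Å (bond order 1.13), N7-C2 measures 1.39 Å (1.27). The path goes on beyond the point at 99% of that stretch: the energy there is still 13.7 kcal/mol above the minimum at the product end of the path. The calculation gives a reaction energy that comes to -60.8 kcal/mol in electronic energy between the minima at the two ends of the path at B3LYP-D3(BJ)/def2-SVP in the gas phase.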